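At the reactant end of the path stand two separate molecules, `C/[N+:7]([CH2-:9])=[CH:2]/c1ccc(F)cc1` and `Br[C:5]#[CH:4]`. One holds N7 with a formal positive charge; N7 carries a methyl group, a double bond to C2 and a single bond to C9. C2 bears the fluorophenyl ring and one hydrogen, and C9 is a methylene end with a formal negative charge. In the other molecule, C5 bears the bromine, C4 bears one hydrogen, and a triple bond joins them. The whole change is drawn as `C/[N+:7]([CH2-:9])=[CH:2]/c1ccc(F)cc1.Br[C:5]#[CH:4]>>C[N:7]1[CH2:9][CH:4]=[C:5](Br)[C@H:2]1c1ccc(F)cc1`. As drawn, from left to right, this step is a 1,3-dipolar cycloaddition of an azomethine ylide to an alkyne.

Two bonds form, C2-C5 and C9-C4. The drawn product holds a five-membered ring of N7, C9, C4, C5 and C2, in that order round the ring. C2-N7 drops to a single bond. A double bond joins C4 and C5 in the product, where the triple bond stood. N7 keeps its methyl group, C2 its fluorophenyl ring and C5 its bromine, and the formal charges are gone.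

Energies enter from here on, and energies are given in electronic energy at B3LYP-D3(BJ)/def2-SVP in the gas phase, unless something else is named, and a barrier is counted from the complex of the two partners. Bond orders enter as well, and the charges are IAO charges and the bond orders are of Wiberg's kind, in the IAO basis. The atoms to look at are C2 and C5, then C9 and C4. At 1% of the stretch of the path in which the bonds change the electronic energy at B3LYP-D3(BJ)/def2-SVP in the gas phase is 2.2 kcal/mol above the complex of the two partners, with C2-C5 at 2.84 Å (bond order 0.06), C9-C4 at 2.76 Å (0.07).

Where does the transition state lie? The transition state lies at 22% of the stretch of the path in which the bonds change.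

How high does the path climb? The calculation gives a 3.8 kcal/mol barrier in electronic energy above the complex of the two partners at B3LYP-D3(BJ)/def2-SVP in the gas phase. Beside it stands a 5.0 kcal/mol barrier in electronic energy above the complex of the two partners at ωB97M-V/def2-TZVP//B3LYP-D3(BJ)/def2-SVP in the gas phase.

How far have the bond changes come at the transition state? Judged by how far the bond changes have come at the transition state, 16% on average (under 40% early, over 60% late), the transition state is early; the per cent of the stretch says where it lies on the way, which is another measure.

Which of the two new bonds has come further at the transition state? At the transition state, C9-C4 and C2-C5 are about equally far along.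

Do C2-C5 and C9-C4 change together or one after the other? Along the path C9-C4 and C2-C5 change together.

At what point of the stretch is each bond half changed? C2-C5 is half changed at 52% of the stretch of the path in which the bonds change, and C9-C4 is half changed at 47% of that stretch. The path has a single stage.

Back to the pairs C2, C5 and C9, C4. At 98% of the stretch of the path in which the bonds change the electronic energy at B3LYP-D3(BJ)/def2-SVP in the gas phase is 67.0 kcal/mol below the complex of the two partners, with C2-C5 at 1.63 Å (bond order 0.92), C9-C4 at 1.58 Å (0.96). The point at 98% of that stretch is not the path's end: its energy stands 16.4 kcal/mol above the minimum at the product end of the path. The path has a reaction energy in electronic energy between the minima at the two ends of the path at B3LYP-D3(BJ)/def2-SVP in the gas phase that comes to -83.4 kcal/mol.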